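`[CoH:1]<-1(<-[P:5](C)(C)C)(<-[C-]#[O+])(<-[CH:4]([C@H](C2C(=O)CC3(CCCCCC3)OC=2O)c2ccccc2)=[CH2:6]1)<-[C-:2]#[O+]`

Start with what survives the step untouched: cobalt stays bonded to C4, the phosphine and carbon monoxide ligands on cobalt stay in place, and the carbon next to C4 keeps its phenyl group and its oxygen-containing ring, which carries a ketone, a hydroxyl and a spiro-joined saturated carbocycle.

`[CoH:1]<-1(<-[P:5](C)(C)C)(<-[C-]#[O+])(<-[CH:4]([C@H](C2C(=O)CC3(CCCCCC3)OC=2O)c2ccccc2)=[CH2:6]1)<-[C-:2]#[O+]>>[Co:1](<-[C-]#[O+])(<-[P:5](C)(C)C)(<-[C-:2]#[O+])[C@@H:4]([C@@H](c1ccccc1)C1C(CC2(OC=1O)CCCCCC2)=O)[CH3:6]`

As drawn, the step is an insertion of an alkene into a cobalt-hydrogen bond that gives the branched alkyl. C6-H1 forms while Co1-H1 and Co1-C6 turn into an agostic contact. The drawing omits it, but at the end H1 and C6 are still held by Co1, an agostic contact. At the start Co1 bears trimethylphosphine and two carbon monoxide ligands, alongside H1 and the alkene C4-C6 held side-on. At the start the alkene is already lined up with the bond from Co1 to H1. At the start P5 stands opposite H1 on Co1, and at the end it still stands opposite H1. The origin of both geometries and energies is a neural network potential named OrbMol v2; OrbMol v2 was fitted to ωB97M-V/def2-TZVPD, and a small network trained at this level on similar steps corrected geometries and energies alike. All three points were calculated as singlets.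

The forecaster was given the structures, the type of step, the method and a remark on the start, but no number. The forecaster reasoned that the alkene needed little reorganisation beyond the short hop of the hydrogen, and it took hydride transfer to a side-bound alkene on an electron-rich late metal as an easy process. It judged that the strongly donating phosphine opposite H1 weakened the cobalt-hydrogen bond, and it expected the carbon monoxide ligands to keep the metal electrophilic enough to accept an agostic contact. Against this it weighed the bulky secondary group on C4, reasoning that cobalt had to tighten onto a crowded carbon as the alkyl formed, while it regarded delivery to the unhindered C6 as sterically easy. It settled on a modest barrier, above that of an unhindered alkene. It pictured an early to central saddle point, with H1 shared between cobalt and C6 and still near the metal. It expected C6-H1 to stay long, in clear contact yet well short of a bond, across a compact cyclic arrangement.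

Now the calculation. Barriers are counted from the starting minimum, as gas-phase electronic energy. The path climbs to a saddle point 2.8 kcal/mol above the start. One starting conformer underlies the barrier. The guess for the barrier, 9.0 kcal/mol, turned out 6.2 kcal/mol too high. One arrangement of the ligands was computed, and no other reactive group of the molecule was examined.

How far has the hydrogen travelled by the saddle point? C6-H1 runs from 1.62 Å in the transition state to 1.24 Å at the end. The guess for C6-H1 in the transition structure, 1.70 Å, came out 0.08 Å too long. Next comes the tie the hydrogen is leaving. Co1-H1 is 1.49 Å in the transition structure, against 1.47 Å at the start and 1.61 Å at the end. On Co1-H1 in the transition structure the forecaster offered 1.53 Å, which is 0.04 Å too long. Then the carbons that cobalt holds on to. Co1-C6 is 2.22 Å at the start, 2.12 Å in the transition state and 2.13 Å at the end. At the transition state Co1-C4 is 2.09 Å, at the end 1.99 Å, and at the start C4-C6 is 1.36 Å, at the transition state 1.40 Å, at the end 1.46 Å. The ligand lengths belong in the notes too. At the start Co1-P5 is 2.21 Å, at the transition state 2.18 Å, at the end 2.15 Å, and Co1-C2 moves from 1.76 Å through 1.78 Å in the transition state to 1.81 Å. The angle C4-Co1-H1 is 88° at the saddle point.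

Where does the energy finish? The end lies at 0.9 kcal/mol against the start, which counts as level. Last come the caveats to copy beside these energies. One barrier of the step, forward or back, lies near the error of the method, and zero-point energy is missing from the electronic energies, and a hydrogen moves in this step.

Which carbon ends on cobalt was set by the drawing and not found by the calculation.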